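`FC(F)(F)[C:2]([CH:9]=[CH2:6])=[CH2:8].COC(=O)[C:4](Br)=[CH2:7]`

We begin with the ring on the board: six reacting atoms, four of them, C8, C2, C9 and C6, from the diene, and two, C4 and C7, from the dienophile that carries bromine and the methoxycarbonyl group. Here is the trifluoromethyl member as drawn: `FC(F)(F)[C:2]([CH:9]=[CH2:6])=[CH2:8].COC(=O)[C:4](Br)=[CH2:7]>>COC(=O)[C@:4]1(Br)[CH2:8][C:2](C(F)(F)F)=[CH:9][CH2:6][CH2:7]1`. Around this ring, C6-C7 forms and C8-C4 forms. C9-C2 rises to a double bond. C6-C9 drops to a single bond, C2-C8 drops to a single bond and C7-C4 drops to a single bond.

Now the second member goes up beside it: `C[C:2]([CH:9]=[CH2:6])=[CH2:8].COC(=O)[C:4](Br)=[CH2:7]>>COC(=O)[C@@:4]1(Br)[CH2:8][C:2](C)=[CH:9][CH2:6][CH2:7]1`. Everything stays the same apart from the group on C2, a methyl group here where the other member has a trifluoromethyl group. C2 stands on neither of the two forming bonds. It sits directly beside C8, which is one end of C8-C4.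

That leaves us with three questions. What does this one change do to the barrier? What happens to C8-C4, the new bond beside the group, and to C6-C7, the other new bond? And how evenly do the two share the work of reaching the transition state?

Let us fix our energies: barriers are counted from the separated molecules; unless something else is named they are given in electronic energy, in the gas phase, at ωB97M-V/def2-TZVP//B3LYP-D3(BJ)/def2-SVP. For the change on C2, the calculation tells us that from the methyl member to the trifluoromethyl member the barrier in electronic energy above the separated molecules at ωB97M-V/def2-TZVP//B3LYP-D3(BJ)/def2-SVP in the gas phase goes down by 1.7 kcal/mol, from 16.4 kcal/mol to 14.7 kcal/mol.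

Now we put the two transition states next to each other. The varied group stands beside C8. The bond to take up now is C8-C4. How long is it in each member? In the optimised structures, C8-C4 at the transition state of the methyl member, 2.54 Å, is longer than that bond at the transition state of the trifluoromethyl member, 2.48 Å. We move across the ring to C6-C7 and ask the same thing. For this bond, C6-C7 at the transition state of the methyl member, 2.04 Å, is shorter than that bond at the transition state of the trifluoromethyl member, 2.10 Å.

We turn to bond orders: the bond orders are of Wiberg's kind, in the IAO basis, at B3LYP-D3(BJ)/def2-SVP. How far have the two forming bonds come at these points on the path? Across the pair, the mean share of their change in bond order that the two forming bonds have made at the transition state of the methyl member, 34%, and that at the transition state of the trifluoromethyl member, 34%, are about the same. Which of the two has come further within each member? Here at the transition state of the methyl member, C8-C4 is less advanced than C6-C7, and at the transition state of the trifluoromethyl member, C8-C4 is less advanced than C6-C7. And how evenly do they change? The calculation finds that the synchronicity at the transition state of the trifluoromethyl member, 0.71, is larger than that at the transition state of the methyl member, 0.63. Where on the path do these saddle points stand? We read that the transition state is early in both members.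

Where does the step end? The product carries a six-membered ring with its double bond at C9-C2, and bromine and the methoxycarbonyl group on C4. In the calculation, the reaction energy in electronic energy between the separate, relaxed molecules of the two sides at ωB97M-V/def2-TZVP//B3LYP-D3(BJ)/def2-SVP in the gas phase for the trifluoromethyl member, -53.6 kcal/mol, is lower than that for the methyl member, -51.1 kcal/mol.

We also hold a second pair of computed barriers: the barrier in electronic energy above the separated molecules at B3LYP-D3(BJ)/def2-SVP in the gas phase for the methyl member, 8.8 kcal/mol, is higher than that for the trifluoromethyl member, 7.0 kcal/mol.

Do the barrier and the C8-C4 distance at the transition state go along with each other in this pair?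

In this pair the lower barrier in electronic energy above the separated molecules at ωB97M-V/def2-TZVP//B3LYP-D3(BJ)/def2-SVP in the gas phase goes with the shorter C8-C4 distance at the transition state.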